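Which bonds are made and which are broken in `C[S@:9](=O)[O:1][CH2:5][C:3]#[C:6]C1CC1>>C[S@:9](=O)(=[O:1])[C:6](C1CC1)=[C:3]=[CH2:5]`?

As drawn, from left to right, this step is a [2,3] rearrangement of a propargyl sulfinate to an allenyl sulfone.

C6-S9 forms and C5-O1 breaks. In the reactant, S9 carries a methyl group, a doubly bonded oxygen and O1, and O1 links it by a single bond to C5, a methylene carbon. C5 is bonded to C3, and C3 and C6 are the two carbons of the alkyne. C6 bears a cyclopropyl group, a three-membered carbon ring. S9 of the product is the sulfone sulfur, with O1 and the other oxygen each doubly bonded to it: O1-S9 rises to a double bond. C3-C5 rises to a double bond as well. C6-C3 is a triple bond in the reactant and a double bond in the product, where C6, C3 and C5 make up the allene, with C5 at its terminus. At the saddle point the reacting atoms S9, O1, C5, C3 and C6 form a ring of five atoms.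

Every barrier is taken from the reactant at its lowest located minimum; every barrier here is an electronic energy at B3LYP-D3(BJ)/def2-SVP; every structure stays as optimised in the gas phase; a solvent model changes the energy alone. In the gas phase this step's barrier is 34.3 kcal/mol; in a conductor-like polarizable continuum model of toluene it is 33.3 kcal/mol: the change of medium shifts the barrier by -1.0 kcal/mol. Looking at all 79 counted steps of this class, the shifts centre on a median of -1.0 kcal/mol, with eight of ten inside -1.6 kcal/mol to -0.7 kcal/mol; this step belongs to those counted and lies within that span. Should a further step of the class come up, the estimate of the barrier in the conductor-like model of toluene is the value in the gas phase less 1.0 kcal/mol; the margin on that is 0.6 kcal/mol, the farthest that the span runs from its median; the margin tells how well the one medium's barrier can stand in for the other's, nothing on the continuum model's accuracy; with 0.6 kcal/mol of margin on 1.0 kcal/mol, eight cases of ten share the sign of the shift, while its size runs from -1.6 kcal/mol to -0.7 kcal/mol. For the step at hand, 34.3 kcal/mol less 1.0 kcal/mol gives 33.3 kcal/mol, the very value computed in the conductor-like model of toluene, to the tenth; the barrier in the gas phase, left as it is, lies 1.0 kcal/mol from the value computed in the conductor-like model of toluene.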